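`COC(=O)c1ccc([CH2:6][CH2:5][O:9][CH:4]=[O:8])cc1`

The question is what the group on C6 does to the barrier and to the transition state when a formate ester loses formic acid. The two reactions as drawn are `COC(=O)c1ccc([CH2:6][CH2:5][O:9][CH:4]=[O:8])cc1>>COC(=O)c1ccc([CH:6]=[CH2:5])cc1.[O:9]=[CH:4][OH:8]` and `C[Si](C)(C)C[CH2:6][CH2:5][O:9][CH:4]=[O:8]>>C[Si](C)(C)C[CH:6]=[CH2:5].[O:9]=[CH:4][OH:8]`. In both, C5 bears the formate oxygen O9, and its neighbour C6 bears H6 and the varied group. The 4-(methoxycarbonyl)phenyl member has its ring bonded directly to C6, while the (trimethylsilyl)methyl member has a methylene between C6 and silicon. The six reacting atoms H6, C6, C5, O9, C4 and O8 form the ring of the transition state. H6-O8 forms, H6-C6 and C5-O9 break, C6-C5 rises to a double bond, O9-C4 rises to a double bond and C4-O8 drops to a single bond. The change of group sits on C6, an atom that gives up its bond to H6, and next to C5.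

From the structures, the forecaster expected the aryl ring on C6 to conjugate with the forming double bond. It reasoned that the para ester group should make H6 easier to release. The forecaster judged that the silyl group would behave as an ordinary alkyl branch with neither effect. It concluded that the (trimethylsilyl)methyl member should have the higher barrier. It also expected a gap that would come chiefly from conjugation in the aryl case.

Unless something else is named, an energy here is an electronic energy at ωB97M-V/def2-TZVP on geometries from B3LYP-D3(BJ)/def2-SVP in the gas phase, and a barrier is counted from the reactant at its lowest located minimum. The blind forecast that the 4-(methoxycarbonyl)phenyl member would have the lower barrier holds: the barrier in electronic energy above the reactant at its lowest located minimum at ωB97M-V/def2-TZVP//B3LYP-D3(BJ)/def2-SVP in the gas phase for the (trimethylsilyl)methyl member, 52.8 kcal/mol, is higher than that for the 4-(methoxycarbonyl)phenyl member, 49.8 kcal/mol. On the size of the difference, the blind forecast of 3.0 kcal/mol for the gap by which the 4-(methoxycarbonyl)phenyl member would lie below the other, both barriers taken in electronic energy above the reactant at its lowest located minimum at ωB97M-V/def2-TZVP//B3LYP-D3(BJ)/def2-SVP in the gas phase, came out exactly right, which counts as a hit. In the calculation, the barrier in electronic energy above the reactant at its lowest located minimum at ωB97M-V/def2-TZVP//B3LYP-D3(BJ)/def2-SVP in the gas phase of the (trimethylsilyl)methyl member lies 3.0 kcal/mol above that of the 4-(methoxycarbonyl)phenyl member. For comparison, the barrier in electronic energy above the reactant at its lowest located minimum at B3LYP-D3(BJ)/def2-SVP in the gas phase for the 4-(methoxycarbonyl)phenyl member, 45.1 kcal/mol, is lower than that for the (trimethylsilyl)methyl member, 49.3 kcal/mol. Each step ends at formic acid, `O=CO`, and an alkene, `C=Cc1ccc(C(=O)OC)cc1` or `C=CC[Si](C)(C)C`. As for where the step ends, the reaction energy in electronic energy between the separate, relaxed molecules of the two sides at ωB97M-V/def2-TZVP//B3LYP-D3(BJ)/def2-SVP in the gas phase for the 4-(methoxycarbonyl)phenyl member, 16.2 kcal/mol, and that for the (trimethylsilyl)methyl member, 15.8 kcal/mol, are about the same.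

Now the two transition states. By bond order is meant the Wiberg bond order in the IAO basis, at B3LYP-D3(BJ)/def2-SVP. The transition state is central in both members, and the two members are about the same in the mean share of their change in bond order that the three forming and breaking bonds have made and the synchronicity, all at the transition state. The group stands on C6. The bond to ask about next is H6-C6. In the optimised structures, H6-C6 at the transition state of the (trimethylsilyl)methyl member, 1.30 Å, is shorter than that bond at the transition state of the 4-(methoxycarbonyl)phenyl member, 1.37 Å. Next door, C5 holds the departing oxygen O9, and for that bond C5-O9 at the transition state of the 4-(methoxycarbonyl)phenyl member, 1.90 Å, is shorter than that bond at the transition state of the (trimethylsilyl)methyl member, 2.02 Å. At the transition state of the 4-(methoxycarbonyl)phenyl member, C5-O9 and H6-O8 are about equally far along. The bond that forms at O8 is H6-O8. H6-O8 at the transition state of the (trimethylsilyl)methyl member, 1.34 Å, is longer than that bond at the transition state of the 4-(methoxycarbonyl)phenyl member, 1.25 Å.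

Does the H6-O8 distance at the transition state go along with the barrier here?

In this pair the lower barrier in electronic energy above the reactant at its lowest located minimum at ωB97M-V/def2-TZVP//B3LYP-D3(BJ)/def2-SVP in the gas phase goes with the shorter H6-O8 distance at the transition state.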